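`COC(=O)Oc1ccc[c:9]([N:2]=[N+:4]=[N-:1])[n:6]1>>COC(=O)Oc1ccc[c:9]2[n:2][n:4][n:1][n:6]12`

`c1cc(-c2ccoc2)[n:6][c:9]([N:2]=[N+:4]=[N-:1])c1>>c1cc(-c2ccoc2)[n:6]2[n:1][n:4][n:2][c:9]2c1`

Each of the two reactions drawn here, read from left to right, is an azide-tetrazole ring closure.

One group is all that differs between the two drawings: the methoxycarbonyloxy member carries a methoxycarbonyloxy group, attached through an oxygen atom, where the 3-furyl member carries a 3-furyl group, attached through a furan carbon. Everything else is shared. Each molecule is a pyridine with an azide on C9, and C9 is bonded to the ring nitrogen N6. The azide chain runs from C9 through N2 and N4 to the terminal N1, with a formal plus charge drawn on N4 and a formal minus charge on N1. In both reactions, N6-N1 forms and closes the new ring. No bond breaks as drawn. C9-N2 gains double-bond character. The changed group stands on the other ring carbon bonded to N6. It sits on no reacting atom itself, but its ring carbon is directly next to N6, the atom that gains a bond. Each product is a tetrazole fused to the pyridine ring. The five-membered ring consists of C9, N2, N4, N1 and N6, it shares C9 and N6 with the six-membered ring, and no formal charges remain. The varied group stays intact on its carbon, beside the bridgehead N6.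

The numbers compared are barriers at B3LYP-D3(BJ)/def2-SVP in the gas phase; either member's barrier starts from the reactant at its lowest located minimum; gaps of 1.0 kcal/mol or less are left uncalled; both kinds of energy are asked on one set of geometries, optimised at B3LYP-D3(BJ)/def2-SVP, with the harmonic frequencies from there; 298.15 K and 1 atm, ideal gas, are the conditions of the free energies.

In electronic energy one finds a barrier of 23.6 kcal/mol for the methoxycarbonyloxy member and of 19.6 kcal/mol for the 3-furyl member: the 3-furyl member has the lower one, by 4.0 kcal/mol.

In free energy, the methoxycarbonyloxy member has a barrier of 24.2 kcal/mol and the 3-furyl member one of 20.1 kcal/mol; the gap is 4.1 kcal/mol, and the lower barrier is the 3-furyl member's.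

The change from electronic energy to free energy moves the methoxycarbonyloxy member's barrier by +0.6 kcal/mol and the 3-furyl member's by +0.5 kcal/mol; the gap between the two, counted as the 3-furyl member's barrier less the methoxycarbonyloxy member's, changes from -4.0 kcal/mol to -4.1 kcal/mol, by 0.1 kcal/mol.

With 424 pairs of 368 reactions of this class counted, a barrier's move has a median size of 0.3 kcal/mol, a gap's move one of 0.1 kcal/mol, and eight of ten gaps move by no more than 0.3 kcal/mol; of the 82 pairs whose gap is called in electronic energy, the order is kept in free energy by 79, turned round by none and too close to call for 3; this pair is one of those counted.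

Turning to a further pair of the class, the gap in free energy is estimated as the gap in electronic energy, plus or minus 0.3 kcal/mol in eight cases of ten; against a gap's 0.1 kcal/mol, a barrier's own median move is 0.3 kcal/mol: twice as much or more; the 0.3 kcal/mol comes from the spread of the gaps' moves and holds nothing of the error of the harmonic treatment.

The gap of this pair moves by 0.1 kcal/mol, which lies within the 0.3 kcal/mol of eight in ten; and the order stands: the lower barrier is the 3-furyl member's in electronic energy and in free energy.

How often such an estimate holds was counted on some computed cases of the class; for further cases it may hold less often.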